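Look at the reactant with me, `CC1C[O:8][CH2:7]1`. The forecaster thought at once of a loss of dihydrogen from a single carbon. You can read the bookkeeping off the drawing yourself: C7 sits next to the ring oxygen O8 and carries both H7a and H7b. On the product side, `C[C@H]1C[O+:8]=[C-:7]1` and `[H][H]`, C7 has neither hydrogen, and the two hydrogens are bonded to each other. Here is the whole step: `CC1C[O:8][CH2:7]1>>C[C@H]1C[O+:8]=[C-:7]1.[H][H]`. C7-H7a breaks, C7-H7b breaks, and H7a-H7b forms.

How would you guess a barrier from that alone? The forecaster reasoned that two strong bonds from carbon to hydrogen are given up for one bond between the hydrogens. It thought that lone pair donation from O8 into the empty orbital on C7 would pay back only some of the cost. The forecaster argued that the back reaction, insertion of the oxygen-bearing carbene into dihydrogen, should need a climb of its own, because the oxygen donor should make the carbene carbon a weaker electrophile. The forecaster expected the forward barrier to be that climb set upon the cost of the reaction, and it guessed a slightly reduced value because it thought the functional tends to give low barriers.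

What should the saddle point look like? The forecaster reasoned that so costly a step should have a transition state resembling the products. It pictured a dihydrogen unit hanging lopsidedly on C7, because it thought dihydrogen should meet the empty orbital sideways. The H7a-H7b distance was expected to be only moderately stretched beyond that of dihydrogen itself. The forecaster could not tell from the labels which hydrogen would be the distant one, and it assumed that H7a would be. In the forecaster's view the transition state would be late.

The saddle point and the energies at B97-D3/def2-mSVP are those of the data set of Grambow, Pattanaik and Green: enthalpies in the gas phase, each side as the set optimised it, the molecules of a side together as one complex. The set checked that the motion of the imaginary mode fits the bonds that change and reports no path followed down from the saddle point. Bond orders (Wiberg, IAO basis) and IAO charges are ours, at B3LYP-D3(BJ)/def2-SVP on the set's geometries, as is any energy named at that level.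

Begin with geometry. The reacting atoms C7, H7a and H7b form a ring of three atoms at the saddle point. The new bond comes out as H7a-H7b measuring 1.03 Å at the transition state, against H7a-H7b measuring 0.75 Å in the products' complex. The blind forecast of 0.95 Å for H7a-H7b at the transition state came out 0.08 Å too short, which counts as a hit.

Now the two bonds from C7 to hydrogen. The optimised reactant has C7-H7a measuring 1.10 Å in the reactant and C7-H7b measuring 1.10 Å. How do the two compare at the saddle point? There, C7-H7a at the transition state, 1.88 Å, is longer than C7-H7b, 1.22 Å. On the distance from C7 to H7a: the blind forecast of 1.60 Å for C7-H7a at the transition state came out 0.28 Å too short.

Do the charges tell the two hydrogens apart? You find H7a with a charge of 0.12 e in the reactant and H7a with a charge of -0.12 e at the transition state. Its partner shows H7b with a charge of 0.11 e in the reactant and H7b with a charge of 0.15 e at the transition state.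

Next, the energies. The calculation gives a reaction energy of 63.5 kcal/mol. For the way back you have a reverse barrier of 13.0 kcal/mol above the products' complex. The forward climb comes out as a 76.5 kcal/mol barrier above the reactant. The blind forecast of 88.0 kcal/mol for the barrier came out 11.5 kcal/mol too high.

Finally, how far has each bond come at the saddle point? Going by bond orders, H7a-H7b has made 32% of its change in bond order at the transition state, and C7-H7a has made 44% of its change in bond order. For the remaining bond, C7-H7b has made 33% of its change in bond order. Also, on average the three forming and breaking bonds stand at 36% of their change in bond order. As for the place of the saddle point between the two sides, the blind forecast that the transition state would be late does not hold: this is an early transition state.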